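`CC(=O)[N-:3]/[N+:1](C)=[N:9]/C.COC(=O)O[CH:5]=[CH2:4]`

N9-C5 and N3-C4 are the two bonds you have to make, in this reaction: `CC(=O)[N-:3]/[N+:1](C)=[N:9]/C.COC(=O)O[CH:5]=[CH2:4]>>COC(=O)O[C@@H:5]1[N:9](C)[N:1](C)[N:3](C(C)=O)[CH2:4]1`. The step drawn here, read from left to right, is a 1,3-dipolar cycloaddition of an azimine to an alkene. What do you have on the left? The azimine is a chain of three nitrogens, N3, N1 and N9. N3 carries the formal negative charge and an acetyl group. N1 carries the formal positive charge and a methyl group, and a double bond joins it to N9, which has a methyl group of its own. The alkene is methyl vinyl carbonate, with its double bond between C5 and C4. What sits on those two carbons? C5, the partner of N9, bears a hydrogen and the methoxycarbonyloxy group, attached through oxygen, while C4, the partner of N3, is a methylene end. Does either molecule contain a ring? Neither does. What is gone on the right? No connection between two atoms is lost, yet two double bonds are: N9-N1 drops to a single bond, and C5-C4 drops to a single bond. What stands on the right is one molecule, a saturated five-membered ring of three nitrogens and two carbons. As drawn, its nitrogens carry no formal charge. C5 is a stereocentre in the product, and the drawing gives it one configuration. In this class two molecules become one; the geometries, the harmonic frequencies and the energies all come from one level, B3LYP-D3(BJ)/def2-SVP in the gas phase; each reaction energy is the difference between the separate, relaxed molecules of the two sides: what the product side has, less what the reactant side has; 298.15 K, every species an ideal gas at 1 atm. This step's reaction energy: -54.1 kcal/mol in electronic energy, -34.9 kcal/mol in free energy; the correction is +19.2 kcal/mol. By itself the entropy term is +15.5 kcal/mol: of two molecules' translation and rotation only one molecule's is left in the product; the remaining +3.7 kcal/mol of the correction comes from zero-point energy and thermal enthalpy. Class aside, over 22,021 computed steps in which two molecules become one, none larger than 28 non-hydrogen atoms, around a median of +18.1 kcal/mol, four in five of the corrections lie from +16.1 kcal/mol to +19.7 kcal/mol; for a step whose class is not counted, that gives: electronic reaction energy plus 18.1 kcal/mol, margin 2.0 kcal/mol. The margin is too narrow for some kinds of joining, though, whose correction is only about 15 kcal/mol. The 232 steps counted for this class have their median correction at +19.0 kcal/mol, and four in five of the corrections lie between +17.4 kcal/mol and +19.8 kcal/mol; this step's own correction lies inside that range. On a further step of the class the estimate of the reaction energy in free energy is its electronic reaction energy plus 19.0 kcal/mol, give or take 1.6 kcal/mol, as far as that range reaches from the median; such a margin covers the correction alone and says nothing of how accurate either reaction energy is. Worked on this step, the rule by the count of molecules gives -36.0 kcal/mol; computed: -34.9 kcal/mol; 1.1 kcal/mol apart, inside the count's margin of 2.0 kcal/mol. Worked with the class's median, -54.1 kcal/mol plus 19.0 kcal/mol comes to -35.1 kcal/mol, 0.2 kcal/mol from the computed -34.9 kcal/mol, inside the class's margin of 1.6 kcal/mol; the nearer estimate is the class's.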